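On seeing `CCOC(=O)c1c[c:2]([O:7][CH2:11][CH:4]=[CH2:9])[cH:1][cH:3][cH:6]1>>CCOC(=O)C1=C[C:2](=[O:7])[C@H:1]([CH2:9][CH:4]=[CH2:11])[CH:3]=[CH:6]1`, the forecaster thought of a single reorganisation of bonds through one cyclic transition state.

The step drawn here, read from left to right, is a Claisen-type [3,3]-sigmatropic rearrangement of an allyl vinyl or allyl aryl ether, sulfide or amine.

The drawing is easy to read. The reactant ring carries the ester group on the carbon next to C6, and O7 sits on C2. From O7 the allyl chain runs through C11 and C4 to its end carbon C9. C1 is the ring carbon beside C2, and it bears a hydrogen. On the way to the product, O7-C11 breaks and C1-C9 forms, so the chain ends up on C1, attached by the carbon that was its far end. C2-O7 rises to a double bond, and so does C11-C4, while C4-C9 drops to a single bond. In the ring, C1-C2 and C1-C3 drop to single bonds and C3-C6 rises to a double bond. The atoms O7, C2, C1, C9, C4 and C11 are the six that take part in the cyclic array.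

The forecaster reasoned that the main cost would be the loss of the benzene character of the ring at C1. It expected that cost to be only partly repaid at the transition state by the forming C1-C9 bond and by the growing carbonyl character at C2 and O7. The forecaster thought the ester group para to C1 would pull electron density from the ring and push the barrier up a little. The forecaster expected the boat arrangement of the six atoms to suffer from eclipsing along the allyl chain and from poorer overlap between the ends, and it reasoned that this would add to the barrier. The carbon-oxygen bond O7-C11 should be stretched well past a normal single bond but should still be clearly interacting. The forecaster argued that C1-C9 would be longer still because carbon-carbon bonding would set in at larger separations. The boat shape should loosen both partial bonds somewhat. The forecaster judged that the transition state would look neither like the reactant nor like the product, and it concluded that the transition state would be central.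

Now to the saddle point itself, which the calculation locates with a single imaginary frequency of 347i cm-1. The carbon-oxygen bond starts from an O7-C11 distance of 1.42 Å at the reactant end of the path. The optimised saddle point has an O7-C11 distance of 2.22 Å at the transition state. The forecast of 2.08 Å for O7-C11 was 0.14 Å too short, which counts as a hit. The bond being made finishes with a C1-C9 distance of 1.57 Å at the product end of the path. The saddle point has a C1-C9 distance of 2.25 Å at the transition state. The forecast of 2.30 Å for C1-C9 was 0.05 Å too long, which counts as a hit.

For what comes next, by bond order is meant the Wiberg bond order in the IAO basis, by charge the IAO charge. The saddle point carries a C1-C9 bond order of 0.35 at the transition state and an O7-C11 bond order of 0.24. Along the chain and at the oxygen stand a C2-O7 bond order of 1.48, a C11-C4 bond order of 1.55 and a C4-C9 bond order of 1.41. The ring bonds carry a C1-C2 bond order of 1.17, a C1-C3 bond order of 1.27 and a C3-C6 bond order of 1.59. C1-C9 has covered 37% of the way to its product bond order, and O7-C11 has covered 75% of the way to its product bond order. The two forming and breaking bonds have made 56% of their change in bond order on average. The blind forecast that the transition state would be central holds: this is a central transition state. As for the sequence, along the path O7-C11 changes before C1-C9, and the path runs in one stage. C1-C9 makes up 58% of the stretching of the two forming and breaking bonds in the imaginary mode, and O7-C11 makes up 42% of the stretching of the two forming and breaking bonds in the imaginary mode.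

That leaves the height of the climb. Unless something else is named, an energy here is an electronic energy at B3LYP-D3(BJ)/def2-SVP in the gas phase and a barrier is counted from the minimum at the reactant end of the path. The transition state computed for this step is a boat. The overall change comes to a reaction energy of 13.4 kcal/mol at B3LYP-D3(BJ)/def2-SVP in the gas phase, in electronic energy, between the minima at the two ends of the path. One check gives a 46.6 kcal/mol barrier at M06-2X/def2-TZVP//B3LYP-D3(BJ)/def2-SVP in the gas phase, in electronic energy, above the minimum at the reactant end of the path. A second check gives a 45.1 kcal/mol barrier at ωB97M-V/def2-TZVP//B3LYP-D3(BJ)/def2-SVP in the gas phase, in electronic energy, above the minimum at the reactant end of the path. A third check gives a 46.6 kcal/mol barrier at ωB97X-D/def2-SVP//B3LYP-D3(BJ)/def2-SVP in the gas phase, in electronic energy, above the minimum at the reactant end of the path. Back at the starting method, the climb comes out as a 38.1 kcal/mol barrier at B3LYP-D3(BJ)/def2-SVP in the gas phase, in electronic energy, above the minimum at the reactant end of the path. The blind forecast of 37.0 kcal/mol for the barrier in electronic energy above the minimum at the reactant end of the path at B3LYP-D3(BJ)/def2-SVP in the gas phase was 1.1 kcal/mol too low, which counts as a hit.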